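`[O:7](c1ccc(cc1)C(F)(F)F)[C@@H:1]1[C@@H:6]([NH:2]C(=O)Nc2cc(C(F)(F)F)ccc2)[CH2:5][CH2:8][CH2:4][CH2:3]1`

Every bond and the handedness at C6 and C1 stay the same on both sides of this step, and your question about what moves starts there. Here is the molecule: `[O:7](c1ccc(cc1)C(F)(F)F)[C@@H:1]1[C@@H:6]([NH:2]C(=O)Nc2cc(C(F)(F)F)ccc2)[CH2:5][CH2:8][CH2:4][CH2:3]1`. The motion is a cyclohexane ring moving out of its chair. The ring runs C6-C5-C8-C4-C3-C1 and closes back on C6. A neural network potential named OrbMol v2 yielded both geometries and energies. C6 carries N2, a urea nitrogen, and the far nitrogen of that urea holds a benzene ring bearing a trifluoromethyl group. Its neighbour C1 carries O7, an ether oxygen leading to another benzene ring, also bearing a trifluoromethyl group. C3, C4, C8 and C5 carry hydrogens alone. The drawing leaves some questions open. How do N2 and O7 stand on the ring at the start? What shape does the ring reach at the end? How deep is the pucker along the way? What does the passage cost? In the chair, N2 on C6 is equatorial and O7 on C1 is equatorial. A chair stands at the start and a twist-boat at the end. The total pucker of the ring goes from 0.59 Å in the chair to 0.61 Å at the top and to 0.79 Å in the twist-boat. Numbers mean gas-phase electronic energy, counted from the first minimum. The path climbs over a 10.5 kcal/mol barrier. The path was traced from a single initial conformer. The step ends 5.7 kcal/mol above its start. The potential approximates ωB97M-V/def2-TZVPD. The twist-boat keeps a return barrier of 4.8 kcal/mol. The opposite chair lies beyond this step and was not calculated.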